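At the reactant end of the path, before any bond has started to change, two molecules are present: an alkene that bears a nitro group and peracetic acid. Their reaction as drawn is `C[C:10]([N+](=O)[O-])=[CH2:3].C[C:7](=[O:1])[O:2][OH:6]>>C[C@:10]1([N+](=O)[O-])[CH2:3][O:6]1.C[C:7]([OH:1])=[O:2]`. As drawn, from left to right, this step is an epoxidation of an alkene by a peracid (the Prilezhaev reaction).

In the alkene, `[CH2:3]=[C:10](C)[N+](=O)[O-]`, the double bond joins C3 and C10. C3 is a methylene end, bearing two hydrogens besides its bond to C10. C10 is the substituted end: it bears a methyl group and a nitro group, whose nitrogen is bonded directly to C10 and carries a formal positive charge, with a formal negative charge on one of its two oxygens. In the peracid, `C[C:7](=[O:1])[O:2][OH:6]`, a chain runs from the carbonyl carbon C7 through O2 to O6, and O6 ends in H6. C7 also bears a methyl group and a double bond to O1. O6 is the outer oxygen of the peroxide link, bonded to O2 and H6, while O1 is bonded to C7 alone.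

Reading across the arrow, O6 leaves the peracid and ends up on the two alkene carbons. The C3-O6 bond forms and the C10-O6 bond forms, and a ring closes through C3, C10 and O6. The O6-O2 bond breaks and the O6-H6 bond breaks. H6 stays within the peracid fragment. The new H6-O1 bond forms on the oxygen that was the carbonyl oxygen. That makes three bonds formed and two broken, all in the same step. Three further bonds change their order. C3-C10 drops to a single bond. O2-C7 rises to a double bond, and C7-O1 drops to a single bond. The carbonyl group changes its oxygen.

The peracid fragment emerges as acetic acid, `C[C:7](=[O:2])[OH:1]`, in which O2 is the carbonyl oxygen and O1 the hydroxyl oxygen carrying H6. The alkene emerges as the epoxide `C[C@:10]1([N+](=O)[O-])[CH2:3][O:6]1`, whose three-membered ring holds two carbons and one oxygen. The methyl and nitro groups stay on C10 throughout, and C3 keeps its two hydrogens. In the epoxide, C10 carries four different groups: the methyl group, the nitro group, C3 and O6.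

How far a bond has come means the share that it has made of its change in Wiberg bond order between the path's two ends; energies are electronic, at B3LYP-D3(BJ)/def2-SVP, in the gas phase, counted from the complex of the two partners. The barrier comes to 26.6 kcal/mol, the reaction energy to -50.5 kcal/mol. The saddle point has C3-O6 at 1.81 Å (bond order 0.48), C10-O6 at 2.23 Å (bond order 0.24), H6-O1 at 1.60 Å (bond order 0.17), O6-H6 at 1.03 Å (bond order 0.69) and O6-O2 at 1.82 Å (bond order 0.52). At the saddle point the several forming and breaking bonds have come 31% of their way on the mean; its class, 120 steps computed alike, has a median of 28%, with eight of ten from 23% to 32%: this step lies at the upper edge of that span, within a point of its end. Halved at the median of their reaction energies, -52.6 kcal/mol, these steps show a median of 27% at the saddle points of the more downhill half and of 29% in the other half: in this class the bonds have come less far at the saddle points of the more downhill steps; this step is of the less downhill half. Its class beside two others computed alike, in the order of their median reaction energies; each gives that median and the median of how far the bonds have come at the saddle points: this step's class, 120 steps: -52.6 kcal/mol, 28%; a [2+2] cycloaddition of a ketene with an alkene to a cyclobutanone, 53 steps: -28.4 kcal/mol, 41%; a four-electron ring opening of a 1-azetine, 284 steps: -6.2 kcal/mol, 46%. On a next step of this step's class allow for 5 points to either side of the class's median: eight of ten or more of its steps lie within that; less far the more downhill that next step is.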